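The ring in which the bonds change holds six reacting atoms at the saddle point, and the step as drawn names them: `CC(=O)N[c:7]1o[cH:5][cH:6][cH:9]1.CC/[CH:2]=[N:1]/C>>CC[C@@H:2]1[C@H:5]2O[C@:7](NC(C)=O)([CH:9]=[CH:6]2)[N:1]1C`. They are C5, C6, C9, C7, N1 and C2, and the transition state is endo, with ethyl as the reference group. The step drawn here, read from left to right, is a hetero-Diels-Alder reaction of a diene with a heterodienophile.

What can be read off the structures alone? In `CC(=O)N[c:7]1[cH:9][cH:6][cH:5]o1` the five-membered ring links C7 and C5 through its oxygen, and C7 carries the amide nitrogen. In `CC/[CH:2]=[N:1]/C` C2 bears the ethyl group and N1 the methyl group. C5-C2 forms and C7-N1 forms, giving two new bonds. C2-N1 drops to a single bond. C5-C6 drops to a single bond, C9-C7 drops to a single bond, and C6-C9 rises to a double bond.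

None of this says what the step costs. The saddle point and the minima on both sides were optimised at B3LYP-D3(BJ)/def2-SVP, and every other level here is a single point on those structures. So three things have to be known. How high is the barrier? What does the reaction energy come to? And how far does each number differ from one level to the next?

The setting, unless another is named: electronic energy, B3LYP-D3(BJ)/def2-SVP, the gas phase, with a barrier measured from the separated molecules. For the climb to the saddle point, the calculation finds a 25.6 kcal/mol barrier above the separated molecules, in electronic energy at B3LYP-D3(BJ)/def2-SVP in the gas phase. For the two sides of the step, it brings a reaction energy that comes to 0.9 kcal/mol between the separate, relaxed molecules of the two sides, in electronic energy at B3LYP-D3(BJ)/def2-SVP in the gas phase.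

What part of that barrier belongs to the dispersion term? One single point leaves the term out, and that needs checking next. Its climb comes out as a 37.4 kcal/mol barrier above the separated molecules, in electronic energy at B3LYP/def2-SVP//B3LYP-D3(BJ)/def2-SVP in the gas phase. Its two sides stand at a reaction energy that comes to 11.8 kcal/mol between the separate, relaxed molecules of the two sides, in electronic energy at B3LYP/def2-SVP//B3LYP-D3(BJ)/def2-SVP in the gas phase. At B3LYP-D3(BJ)/def2-SVP, in electronic energy, the D3(BJ) dispersion term lowers the barrier, counted from the separated molecules, by 11.8 kcal/mol.

A sceptic still has to ask about a different method altogether. The remaining single point has another functional and another basis set. There the climb comes out as a 30.1 kcal/mol barrier above the separated molecules, in electronic energy at M06-2X/def2-TZVP//B3LYP-D3(BJ)/def2-SVP in the gas phase. Its two sides stand at a reaction energy that comes to -0.1 kcal/mol between the separate, relaxed molecules of the two sides, in electronic energy at M06-2X/def2-TZVP//B3LYP-D3(BJ)/def2-SVP in the gas phase. Against the level of the optimisation, the shift is plain: with B3LYP-D3(BJ)/def2-SVP as the reference, M06-2X/def2-TZVP//B3LYP-D3(BJ)/def2-SVP gives a barrier, counted from the separated molecules, that is 4.5 kcal/mol higher, in electronic energy in the gas phase.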